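Take the reaction as drawn: `CC[C:5](C)=[N+:1]=[N-:4].C[C:2]#[C:9]CC#N>>CC[C@@:5]1(C)[N:1]=[N:4][C:2](C)=[C:9]1CC#N`. What do the structures alone say? C5 carries a methyl and an ethyl group and is doubly bonded to N1. N1 has a formal positive charge, and the terminal N4 has a formal negative charge. On the other partner, C2 bears a methyl group. C9 bears a methylene group, and that methylene links it to the cyano group. C9 and C2 share a triple bond on the left and a double bond on the right.

Two bonds form, C5-C9 and N4-C2, and C5-N1 drops to a single bond. C5, N1, N4, C2 and C9 make up a five-membered ring in the product.

The step drawn here, read from left to right, is a 1,3-dipolar cycloaddition of a diazo compound to an alkyne.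

What has to be known now? How high is the saddle point between these two ends, and in which kind of energy is that height stated? Does the height change as further terms enter? And where does the path end?

Before any height can mean anything, its terms must be fixed: unless the sentence names something else, read every energy as electronic energy at ωB97M-V/def2-TZVP on geometries from B3LYP-D3(BJ)/def2-SVP in the gas phase and every barrier as measured from the separated molecules. The saddle point stands at a 13.2 kcal/mol barrier in electronic energy above the separated molecules at ωB97M-V/def2-TZVP//B3LYP-D3(BJ)/def2-SVP in the gas phase.

Is the bare electronic figure the whole answer? Zero-point energy is the vibrational energy that a molecule retains even in its lowest vibrational state. With that term included, the calculation arrives at a 14.3 kcal/mol barrier in electronic energy with zero-point energy above the separated molecules at ωB97M-V/def2-TZVP//B3LYP-D3(BJ)/def2-SVP in the gas phase.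

What does enthalpy make of the same saddle point? Here it stands at a 13.7 kcal/mol barrier in enthalpy above the separated molecules at ωB97M-V/def2-TZVP//B3LYP-D3(BJ)/def2-SVP in the gas phase.

The next thing to ask about is free energy. The computed value is a 28.5 kcal/mol barrier in free energy (harmonic, 1 atm) above the separated molecules at ωB97M-V/def2-TZVP//B3LYP-D3(BJ)/def2-SVP in the gas phase. How large is that step away from the electronic figure? The barrier, counted from the separated molecules, rises by 15.3 kcal/mol when free energy (harmonic, 1 atm) takes the place of electronic energy at B3LYP-D3(BJ)/def2-SVP in the gas phase.

Does the treatment of the low modes matter? Handled after Grimme, they give a 28.4 kcal/mol barrier in free energy (low modes after Grimme, 1 atm) above the separated molecules at ωB97M-V/def2-TZVP//B3LYP-D3(BJ)/def2-SVP in the gas phase.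

One choice is still open, the standard state. Harmonic modes with the other standard state give a 26.6 kcal/mol barrier in free energy (harmonic, 1 M) above the separated molecules at ωB97M-V/def2-TZVP//B3LYP-D3(BJ)/def2-SVP in the gas phase. The low modes after Grimme, with that standard state, bring a 26.5 kcal/mol barrier in free energy (low modes after Grimme, 1 M) above the separated molecules at ωB97M-V/def2-TZVP//B3LYP-D3(BJ)/def2-SVP in the gas phase.

Where does the step lead? The path closes with a -51.0 kcal/mol reaction energy in electronic energy between the minima at the two ends of the path at B3LYP-D3(BJ)/def2-SVP in the gas phase. It ends with a -56.4 kcal/mol reaction energy in electronic energy between the minima at the two ends of the path at ωB97M-V/def2-TZVP//B3LYP-D3(BJ)/def2-SVP in the gas phase.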